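A: My question is about this sulfide and this alkyl chloride: how high is the barrier of the step, and where on the path does its transition state lie?

B: Good question, and we can take it slowly, beginning with the drawing itself. Here is the step as drawn: `C[S:6]CC1CCC1.C[CH2:1][Cl:5]>>C[S@@+:6](CC1CCC1)[CH2:1]C.[Cl-:5]`. Look at the sulfur, S6, on the left. It carries a methyl group on one side and a methylene group on the other. That methylene group is joined to a ring of four carbon atoms. Now look at the second molecule. C1 is a methylene carbon with a methyl group next to it, and Cl5 sits directly on C1. On the right, S6 holds three carbon groups, the methyl group, the methylene group with its ring, and the ethyl group that contains C1, and it has a positive formal charge. Cl5 stands apart as a chloride anion with a negative formal charge.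

The step drawn here, read from left to right, is a bimolecular alkylation of a sulfide by an alkyl halide to a sulfonium salt.

Reading the two sides against each other, two bonds are at stake: S6-C1 forms and C1-Cl5 breaks. The drawing gives us those bonds and nothing on energies. So two things stay open for us: the position of the transition state and its height.

Two conventions come in here. Unless something else is named, an energy here is an electronic energy at B3LYP-D3(BJ)/ma-def2-SVP (with p functions on hydrogen) in a conductor-like polarizable continuum model of acetonitrile, and a barrier is counted from the complex of the two partners; the geometries were optimised in that medium too. In the same way, by bond order is meant the Wiberg bond order in the IAO basis, by charge the IAO charge.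

Let us walk from the reactant end of the path. The path has a single stage. Keep your eye on S6, C1 and Cl5: at 24% of the stretch of the path in which the bonds change the electronic energy at B3LYP-D3(BJ)/ma-def2-SVP (with p functions on hydrogen) in a conductor-like polarizable continuum model of acetonitrile is 12.8 kcal/mol above the complex of the two partners, with S6-C1 at 2.75 Å (bond order 0.14), C1-Cl5 at 2.18 Å (0.69).

Where does the transition state lie? The transition state comes at 46% of the stretch of the path in which the bonds change.

How far have the bond changes come there? Judged by how far the bond changes have come at the transition state, 47% on average (under 40% early, over 60% late), the transition state is central; the per cent of the stretch says where it lies on the way, which is another measure.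

How high does it stand? The calculation gives a 16.4 kcal/mol barrier in electronic energy above the complex of the two partners at B3LYP-D3(BJ)/ma-def2-SVP (with p functions on hydrogen) in a conductor-like polarizable continuum model of acetonitrile. Beside that figure stands a 24.1 kcal/mol barrier in electronic energy above the complex of the two partners at ωB97M-V/def2-TZVP//B3LYP-D3(BJ)/ma-def2-SVP (with p functions on hydrogen) in a conductor-like polarizable continuum model of acetonitrile.

Now return to S6-C1 and C1-Cl5: at 100% of the stretch of the path in which the bonds change the electronic energy at B3LYP-D3(BJ)/ma-def2-SVP (with p functions on hydrogen) in a conductor-like polarizable continuum model of acetonitrile is 0.4 kcal/mol above the complex of the two partners, with S6-C1 at 1.97 Å (bond order 0.89), C1-Cl5 at 2.93 Å (0.04). At 100% of that stretch the path is not yet at its end: the energy there lies 10.8 kcal/mol above the minimum at the product end of the path. For the step as a whole, the calculation has a reaction energy in electronic energy between the minima at the two ends of the path at B3LYP-D3(BJ)/ma-def2-SVP (with p functions on hydrogen) in a conductor-like polarizable continuum model of acetonitrile that comes to -10.4 kcal/mol.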